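Start with the drawing, and look at which groups sit on or next to the reacting atoms: `[H]/N=[C:4](/C)[N:6](C)O.C[CH2:1]C>>[H]/N=[C:4](/C)[CH:1](C)C.C[NH:6]O`. A carbon-carbon bond forms, a hydrogen-nitrogen bond forms, a carbon-hydrogen bond breaks and a carbon-nitrogen bond breaks: this pattern the step shares with the other members of its class, steps that start from two molecules, all from a public data set, all recomputed alike. For the class it counts which bonds change and which of them share an atom, nothing else in the molecules; no member has more than 10 non-hydrogen atoms. What stands on C4 in `[H]/N=[C:4](/C)[N:6](C)O`? You find a methyl group, a double bond to an imine nitrogen that carries one hydrogen, and a single bond to N6. And what stands on N6? Besides C4, it bears a methyl group and a hydroxyl group. No atom in either starting molecule carries a formal charge. Your other molecule, `C[CH2:1]C`, is propane, and C1 is its central carbon, with two methyl groups, H1 and one further hydrogen. Which bonds change? On the propane side, C1-H1 breaks. On the other side, N6-C4 breaks. Between the two molecules, C1-C4 forms and H1-N6 forms. Where do these four atoms stand at the saddle point? There, C1, C4, N6 and H1 form a ring of four atoms. And what is new in the products? In `[H]/N=[C:4](/C)[CH:1](C)C`, C4 bears an isopropyl group, attached through C1, in the place of N6. In `C[NH:6]O`, N6 bears the former H1.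

Both barriers are electronic energies in the gas phase, counted from the separated molecules, on geometries from B3LYP-D3(BJ)/def2-SVP. This step's barrier reads 80.2 kcal/mol at B3LYP-D3(BJ)/def2-SVP and 85.9 kcal/mol at ωB97M-V/def2-TZVP, a move by +5.7 kcal/mol. The class's own record, 130 steps computed alike: a median move of +4.6 kcal/mol, eight of ten from +3.1 kcal/mol to +6.4 kcal/mol: this step lies inside that span. For a next step of this class computed alike, add the class's median to its barrier at B3LYP-D3(BJ)/def2-SVP and allow 1.8 kcal/mol either way for the barrier at ωB97M-V/def2-TZVP: it held in eight of ten or more of these steps. This step's own barriers, 80.2 kcal/mol at B3LYP-D3(BJ)/def2-SVP and 85.9 kcal/mol at ωB97M-V/def2-TZVP, differ by 5.7 kcal/mol; the class's median added gives a sum of 84.8 kcal/mol, 1.1 kcal/mol away: within the allowance. The 130 steps counted include this step.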